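What sits on and next to the atoms that react in `[CH:7]1=[CH:6][CH2:5][CH:4]=[CH:8]1>>[CH:7]1=[CH:8][CH2:4][CH:5]=[CH:6]1`? Hydrogen and ring carbon, and nothing else: no substituent stands anywhere on either side. C5 is the one saturated ring carbon of the reactant. It bears H5 and a second hydrogen, and its ring neighbours are C4 and C6. C4, C6, C7 and C8 each carry one hydrogen.

How is the ring built? It has five carbon atoms and two double bonds. In the reactant these double bonds are C6-C7 and C8-C4, and C7-C8 joins them as a single bond.

Where does H5 stand on the other side of the arrow? On C4, which is the saturated ring carbon of the product, with C5 and C8 as its ring neighbours. C4 and C5 are bonded to each other, so H5 passes between two adjacent ring carbons. H5-C5 breaks and H5-C4 forms.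

What happens to the double bonds? C5-C6 rises to a double bond and C7-C8 rises to a double bond. C6-C7 drops to a single bond and C8-C4 drops to a single bond. All of this belongs to the same step, and one saddle point links the two ends.

Does the ring itself open or close? It does neither. No carbon-carbon bond forms or breaks, and every ring connection is present on both sides.

How do the two ends differ? Read without labels, they are one and the same structure, `C1=CCC=C1`. The labels alone tell them apart.

No structure was relaxed in a solvent: each number there rests on single points at the gas-phase geometries and is set against the gas phase; energies are electronic, at B3LYP-D3(BJ)/def2-SVP, the barrier counted from the minimum at the reactant end of the path; 0.5 kcal/mol or less counts as about the same. In the calculation, the passage of H5 from C5 to C4 has a barrier of 26.6 kcal/mol in the gas phase.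

The conductor-like model lowers the barrier by 1.0 kcal/mol in acetonitrile and lowers it by 0.5 kcal/mol in toluene: the second counts as about the same as in the gas phase. SMD lowers the barrier by 1.5 kcal/mol in acetonitrile and lowers it by 0.8 kcal/mol in toluene. Which of the two continuum models is used, the conductor-like one or SMD, moves the barrier by no more than 0.5 kcal/mol for either solvent.

By charge is meant the IAO charge. The named atoms are the ring carbons C4, C5, C6, C7 and C8 and the hydrogen H5: H5-C5 breaks, H5-C4 forms, C5-C6 rises to a double bond, C7-C8 rises to a double bond, C6-C7 drops to a single bond and C8-C4 drops to a single bond. The named atoms bear 0.21 e more charge, whatever its sign, at the transition state than at the reactant end of the path. Take 100 steps computed alike whose named atoms bear over 0.10 e more charge, signs aside, at the transition state: acetonitrile in the conductor-like model lowers the barrier in 73 of them, leaves it about the same in 20 and raises it in 7; this step is among the 73 with the lower barrier; in SMD acetonitrile lowers this step's barrier.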